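In `c1cc([C:1]([C:6]2=[C:3]([CH3:5])CCC2)=[O:7])co1>>c1cc(/[C:1](=[C:6]2\CCC[C:3]2=[CH2:5])[OH:7])co1`, H5-C5 has to break and H5-O7 has to form. Start with the left side. A furan ring carries the ketone carbon C1, and O7 is its carbonyl oxygen. C1 is also joined to C6, and C6 is double-bonded to C3 in a five-membered carbon ring. C3 carries the methyl carbon C5, and H5 is one of the three hydrogens on C5. Walking from O7 to C5 along the drawn bonds passes C1, C6 and C3. On the right side, the former H5 is bonded to O7, which leaves a hydroxyl group on C1 and a methylene end at C5. That takes a reshuffle of the chain as well: as drawn, C5-C3 rises to a double bond, C6-C1 rises to a double bond, C3-C6 drops to a single bond and C1-O7 drops to a single bond. The furan ring is drawn alike on both sides.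

As drawn, from left to right, this step is a [1,5] sigmatropic shift of hydrogen from a methyl group, cis to the carbonyl group, to the oxygen of an enone or enal, giving a dienol.

Anyone planning around this ketone wants two numbers. How high is the barrier to moving H5 across? How far apart in energy are the ketone and the dienol? And how much do those two numbers differ from one level to the next?

The saddle point and the minima on both sides were optimised at B3LYP-D3(BJ)/def2-SVP. Every other level here is a single point on those geometries. What follows is electronic energy at B3LYP-D3(BJ)/def2-SVP in the gas phase, with each barrier counted from the reactant at its lowest located minimum, wherever nothing else is named. For moving H5 from C5 to O7, the calculation gives a barrier that comes to 28.9 kcal/mol above the reactant at its lowest located minimum, in electronic energy at B3LYP-D3(BJ)/def2-SVP in the gas phase. Going from the ketone to the dienol, the step carries a reaction energy that comes to 12.5 kcal/mol between the reactant and the product, each at its lowest located minimum, in electronic energy at B3LYP-D3(BJ)/def2-SVP in the gas phase.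

Take PBE0-D3(BJ)/def2-SVP next, which uses the basis set of the geometry's own level. The saddle point now stands at a barrier that comes to 27.2 kcal/mol above the reactant at its lowest located minimum, in electronic energy at PBE0-D3(BJ)/def2-SVP//B3LYP-D3(BJ)/def2-SVP in the gas phase. The ketone and the dienol are separated by a reaction energy that comes to 12.2 kcal/mol between the reactant and the product, each at its lowest located minimum, in electronic energy at PBE0-D3(BJ)/def2-SVP//B3LYP-D3(BJ)/def2-SVP in the gas phase. In electronic energy in the gas phase, the change from B3LYP-D3(BJ)/def2-SVP to PBE0-D3(BJ)/def2-SVP//B3LYP-D3(BJ)/def2-SVP lowers the barrier, counted from the reactant at its lowest located minimum, by 1.7 kcal/mol.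

Then come two levels that share one functional and use two basis sets, M06-2X/6-311+G(d,p) and M06-2X/def2-TZVP. With the first of these, the move of H5 has a barrier that comes to 31.8 kcal/mol above the reactant at its lowest located minimum, in electronic energy at M06-2X/6-311+G(d,p)//B3LYP-D3(BJ)/def2-SVP in the gas phase. The two ends of the step are separated by a reaction energy that comes to 11.3 kcal/mol between the reactant and the product, each at its lowest located minimum, in electronic energy at M06-2X/6-311+G(d,p)//B3LYP-D3(BJ)/def2-SVP in the gas phase. In electronic energy in the gas phase, the change from B3LYP-D3(BJ)/def2-SVP to M06-2X/6-311+G(d,p)//B3LYP-D3(BJ)/def2-SVP raises the barrier, counted from the reactant at its lowest located minimum, by 2.9 kcal/mol.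

With the second, the move of H5 has a barrier that comes to 31.5 kcal/mol above the reactant at its lowest located minimum, in electronic energy at M06-2X/def2-TZVP//B3LYP-D3(BJ)/def2-SVP in the gas phase. The ketone and the dienol are separated by a reaction energy that comes to 10.8 kcal/mol between the reactant and the product, each at its lowest located minimum, in electronic energy at M06-2X/def2-TZVP//B3LYP-D3(BJ)/def2-SVP in the gas phase. In electronic energy in the gas phase, the change from B3LYP-D3(BJ)/def2-SVP to M06-2X/def2-TZVP//B3LYP-D3(BJ)/def2-SVP raises the barrier, counted from the reactant at its lowest located minimum, by 2.6 kcal/mol.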